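Let us begin at the reactant end of the path, where every bond stands as drawn and you have two partners in front of you. Here is the step on one line: `[CH:5]#[N+:9][NH-:8].C[Si](C)(C)OC[C:3]#[CH:2]>>C[Si](C)(C)OC[c:3]1[cH:5][n:9][nH:8][cH:2]1`. The step drawn here, read from left to right, is a 1,3-dipolar cycloaddition of a nitrile imine to an alkyne.

Take the left partner atom by atom. C5 carries one hydrogen and is joined to N9 by a triple bond. N9 bears the formal positive charge and is joined to N8, which carries one hydrogen and the formal negative charge. You have a chain of three heavy atoms, then, with C5 and N8 at its two ends.

Now the right partner. C3 and C2 are joined by a triple bond, and C2 carries one hydrogen. C3 carries a methylene group, and that group is bound through an oxygen to a silicon with three methyl groups. Nothing in that silicon group changes in the drawing.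

Read across the arrow with me. Two bonds form, C5-C3 and N8-C2, so a ring closes. The drawn product has a five-membered ring. Walk round it and you meet C5, N9, N8, C2 and C3. The hydrogen on N8 stays on N8 in the drawing, and the methylene group stays on C3. C3-C2 is a triple bond on the left and a ring bond on the right, and the same goes for C5-N9.

A word on the numbers: here the level is B3LYP-D3(BJ)/def2-SVP in the gas phase, energies are told in electronic energy and a barrier is measured from the complex of the two partners, save where something else is named. Also, by bond order is meant the Wiberg bond order in the IAO basis.

Keep your eye on C5-C3 and N8-C2: once 1% of the stretch of the path in which the bonds change lies behind, the electronic energy at B3LYP-D3(BJ)/def2-SVP in the gas phase has come to 8.2 kcal/mol above the complex of the two partners; C5-C3 measures 2.58 Å (bond order 0.07), N8-C2 measures 2.63 Å (0.07).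

Where does the transition state lie? The transition state comes at 21% of the stretch of the path in which the bonds change.

And how high does it stand? The calculation gives a barrier that comes to 11.6 kcal/mol above the complex of the two partners, in electronic energy at B3LYP-D3(BJ)/def2-SVP in the gas phase. Beside that figure stands a barrier that comes to 12.1 kcal/mol above the complex of the two partners, in electronic energy at ωB97M-V/def2-TZVP//B3LYP-D3(BJ)/def2-SVP in the gas phase.

How far have the two forming bonds come there? The two forming bonds have made 17% of their change in bond order at the transition state, on average: by that measure (under 40% early, over 60% late) it is early; where it lies on the way, in per cent of the stretch, is another measure.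

Along the path the bonds change in one stage.

Now return to C5-C3 and N8-C2, the two bonds of the new ring: once 99% of the stretch of the path in which the bonds change lies behind, the electronic energy at B3LYP-D3(BJ)/def2-SVP in the gas phase has come to 92.0 kcal/mol below the complex of the two partners; C5-C3 measures 1.44 Å (bond order 1.24), N8-C2 measures 1.45 Å (1.19).

From the point at 99% of that stretch the energy has 10.9 kcal/mol yet to fall to the minimum at the product end of the path. The computed step carries a reaction energy that comes to -102.9 kcal/mol between the minima at the two ends of the path, in electronic energy at B3LYP-D3(BJ)/def2-SVP in the gas phase.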